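`CCC(=O)c1ccc(/[N:7]=[C:8](\C)[N:1]=[N+:9]=[N-:6])cc1`

One bond has to be made, N7-N6, and none has to be broken outright, as the drawing shows: `CCC(=O)c1ccc(/[N:7]=[C:8](\C)[N:1]=[N+:9]=[N-:6])cc1>>CCC(=O)c1ccc(-[n:7]2[c:8](C)[n:1][n:9][n:6]2)cc1`. The step drawn here, read from left to right, is an azide-tetrazole ring closure. The reactant is a single molecule, so the new bond joins two atoms of the same chain. Its benzene ring carries two groups para to each other: a propanoyl group, which is a ketone, and the nitrogen N7. N7 has two neighbours, the ring carbon and C8, and its bond to C8 is drawn double. C8 bears a methyl group and the azide group, which is attached through N1. The azide is a chain of three nitrogens, N1, N9 and N6, with the formal positive charge on N9 and the formal negative charge on the terminal atom N6, which is bonded to N9 alone. Counted along the chain, N7 and N6 stand at the two ends of a run of five atoms. In the product, the new N7-N6 bond closes a five-membered ring of four nitrogens and one carbon, and the drawing carries no formal charge. N7 now bears the aryl group, C8 and N6, while C8 keeps its methyl group inside the ring. Written with localised bonds, N7-C8 and N1-N9 drop to single bonds and C8-N1 rises to a double bond. On geometries from B3LYP-D3(BJ)/def2-SVP throughout: electronic energies in the gas phase, with barriers from the reactant at its lowest located minimum. -3.1 kcal/mol: by so much this step's barrier moves from M06-2X/def2-TZVP, 19.5 kcal/mol, to ωB97M-V/def2-TZVP, 16.4 kcal/mol. Eight of ten of the 430 steps of its class computed alike show a move between -3.6 kcal/mol and -2.9 kcal/mol, with a median of -3.4 kcal/mol: this step lies inside that span. For a next step computed alike expect the barrier at ωB97M-V/def2-TZVP within 0.5 kcal/mol of its barrier at M06-2X/def2-TZVP plus the class's median: for eight of ten or more of the counted steps the allowance was enough. This step's own barriers, 19.5 kcal/mol at M06-2X/def2-TZVP and 16.4 kcal/mol at ωB97M-V/def2-TZVP, differ by 3.1 kcal/mol; adding the median gives 16.1 kcal/mol and leaves 0.3 kcal/mol: within the allowance. This step belongs to the 430 steps counted.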